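`[NH:7]=[CH2:4].C=C(N)[CH:8]([NH2:6])[CH3:1]`

Notes to self on this one. C8 carries the amino group N6 and sits between C1, a methyl carbon, and a vinyl carbon that bears a second amino group. H1 is one of the methyl hydrogens on C1. The partner is an imine, with N7 doubly bonded to C4. Drawn out, the reaction is `[NH:7]=[CH2:4].C=C(N)[CH:8]([NH2:6])[CH3:1]>>C=C(N)[CH:8]=[CH2:1].[NH2:7][CH2:4][NH2:6]`.

Reading across: C4-N6 forms and N7-H1 forms, while H1-C1 breaks and N6-C8 breaks. C4-N7 drops to a single bond and C8-C1 rises to a double bond. So the amino group N6 moves from C8 to C4, and H1 moves from C1 to N7. C4 ends up carrying two nitrogens. The other molecule keeps its vinyl group and its second amino group, and now has two carbon-carbon double bonds side by side. At the transition state C4, N6, C8, C1, H1 and N7 make up a ring of six atoms.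

From the structures alone the forecaster mistakenly expected the amino group on the vinyl carbon to push electron density onto C8 as N6 leaves; that group in fact donates to the terminal CH2 of the vinyl group, not to C8. The forecaster reasoned that N6 would engage C4 early and that its bond to C8 would give way in the same movement. Only then would H1 move over to N7. The forecaster reasoned that H1 should be acidic next to a cationic centre. The forecaster pictured N7 as more basic once C4 turned tetrahedral. The forecaster expected H1-C1 to break before N7-H1 formed. The forecaster concluded that the path would run in two stages through one transition state. That transition state should be central overall. From the mistaken premise of donation onto C8, the forecaster reasoned that the amino group would lower the cost of the cation-like region and would keep the barrier down.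

Now the calculation. The level is B3LYP-D3(BJ)/def2-SVP in the gas phase and the energies are given in electronic energy, unless something else is named; a barrier is counted from the complex of the two partners. Charges are IAO charges and bond orders are Wiberg bond orders in the IAO basis. Two questions to carry along: where does the top of the climb lie, and in what sequence do the bonds change?

What to look at on the way up is the set of four bonds that form or break, with a length and a bond order for each. At 1% of the stretch of the path in which the bonds change the electronic energy at B3LYP-D3(BJ)/def2-SVP in the gas phase is 11.1 kcal/mol above the complex of the two partners, with C4-N6 at 2.23 Å (bond order 0.15), N7-H1 at 2.09 Å (0.04), H1-C1 at 1.09 Å (0.92), N6-C8 at 1.47 Å (1.00).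

Next question: where along the stretch is the top? The transition state comes at 49% of the stretch of the path in which the bonds change. What does the ring look like there? At 49% of the stretch of the path in which the bonds change the electronic energy at B3LYP-D3(BJ)/def2-SVP in the gas phase is 51.2 kcal/mol above the complex of the two partners, with C4-N6 at 1.63 Å (bond order 0.75), N7-H1 at 1.21 Å (0.54), H1-C1 at 1.57 Å (0.38), N6-C8 at 1.56 Å (0.86). Comparing the bonds at this saddle, H1-C1 and N7-H1 are about equally far along at the transition state, and C4-N6 is further along than N6-C8 at the transition state. As to where the saddle sits, the blind forecast that the transition state would be central holds: judged by how far the bond changes have come, the transition state is central.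

How high is it? For the height of the saddle, the calculation has a barrier in electronic energy above the complex of the two partners at B3LYP-D3(BJ)/def2-SVP in the gas phase that comes to 51.2 kcal/mol. Next to it stands a barrier in electronic energy above the complex of the two partners at ωB97M-V/def2-TZVP//B3LYP-D3(BJ)/def2-SVP in the gas phase that comes to 55.3 kcal/mol. The blind forecast of 32.0 kcal/mol for the barrier in electronic energy above the complex of the two partners at B3LYP-D3(BJ)/def2-SVP in the gas phase lies 19.2 kcal/mol under the calculated value.

Now the sequence, taking the two bonds of the moving hydrogen. H1-C1 is half changed at 46% of the stretch of the path in which the bonds change, and N7-H1 is half changed at 47% of that stretch. The blind forecast that H1-C1 would change before N7-H1 along the path does not hold: along the path H1-C1 and N7-H1 change together.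

Then the two bonds of the moving nitrogen. C4-N6 is half changed at 34% of the stretch of the path in which the bonds change, and N6-C8 is half changed at 72% of that stretch. Along the path C4-N6 changes before N6-C8, and along the path N6-C8 lags behind H1-C1. The blind forecast that N6-C8 would give way as C4-N6 formed does not hold, nor does the forecast that H1 would move only after N6-C8 had given way. Concerning the overall course of the path, the blind forecast that the path would run in two stages does not hold: along the path the bonds change in one stage.

One more stop, at the far edge of the stretch, with the same four bonds to read once again. At 100% of the stretch of the path in which the bonds change the electronic energy at B3LYP-D3(BJ)/def2-SVP in the gas phase is 20.0 kcal/mol above the complex of the two partners, with C4-N6 at 1.46 Å (bond order 0.98), N7-H1 at 1.01 Å (0.90), H1-C1 at 2.20 Å (0.02), N6-C8 at 2.17 Å (0.14). The point at 100% of that stretch is not the path's end: its energy stands 23.9 kcal/mol above the minimum at the product end of the path. The calculation finds a -3.9 kcal/mol reaction energy in electronic energy between the minima at the two ends of the path at B3LYP-D3(BJ)/def2-SVP in the gas phase.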